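Here is the step we will walk through today, with labels on the reacting atoms: `C[N+:7](=[CH2:2])[N-:5]C(=O)C(F)(F)F.C/[CH:8]=[CH:9]\CC#N>>C[N:7]1[CH2:2][C@H:9](CC#N)[C@H:8](C)[N:5]1C(=O)C(F)(F)F`. The forecaster thought at once of the trifluoroacetyl group on N5. The forecaster reasoned that this group should pull charge out of the anionic nitrogen and into the carbonyl and the trifluoromethyl group. That nitrogen would then be a weak nucleophile, and the forecaster expected N5-C8 to lag behind.

Before you follow that thought further, name what you are looking at. The step drawn here, read from left to right, is a 1,3-dipolar cycloaddition of an azomethine imine to an alkene. Partner A is `[CH2:2]=[N+:7](C)[N-:5]C(=O)C(F)(F)F`, which bears C2, N5 and N7, and partner B is `C/[CH:8]=[CH:9]\CC#N`, which bears C8 and C9.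

Now read the drawing with me. C2 is a methylene end joined to N7. N7 also bears a methyl group and is joined to N5. On the alkene, C8 carries a methyl group and C9 a cyanomethyl group. Two bonds form, C2-C9 and N5-C8. C2-N7 drops to a single bond, and C9-C8 drops to a single bond. The product, `C[C@H]1[C@@H](CC#N)CN(C)N1C(=O)C(F)(F)F`, has a five-membered ring.

What about the carbon end? The forecaster reasoned that the unsubstituted C2 would be the most reactive end of partner A, and it expected C2-C9 to lead. And the climb? The forecaster judged the alkene of partner B to be rather unreactive because no activating group is conjugated to it. It also thought that an electron-poor partner A would do nothing to make up for that. Those two thoughts would feed its estimate of the barrier. The forecaster expected both forming bonds to be still some way from their final lengths at the saddle point, with the carbon-carbon distance the shorter of the two. It expected the transition state to sit central on the path.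

Now open the calculation. What does the saddle point look like? It has a single imaginary frequency of 350i cm-1, and the path has a single stage.

How long are the forming bonds there? Start with the carbon-carbon contact: the optimised structure has C2-C9 measuring 2.18 Å at the transition state. The forecast of 2.15 Å for C2-C9 is 0.03 Å shorter than the calculated value and counts as a hit. Turn to the other contact, and you find N5-C8 measuring 2.26 Å. The forecast of 2.38 Å for N5-C8 is 0.12 Å longer than the calculated value and counts as a hit. For a ruler, set these beside the other end of the path, where you find C2-C9 measuring 1.53 Å at the product end of the path and N5-C8 measuring 1.47 Å.

How much bonding is there at the saddle point? For that you need a second ruler. Here bond orders are Wiberg bond orders in the IAO basis and charges are IAO charges, at B3LYP-D3(BJ)/def2-SVP. The transition state carries a bond order of 0.39 for C2-C9 at the transition state and a bond order of 0.29 for N5-C8. The two bonds drawn double in the partners show a bond order of 1.39 for C2-N7 and a bond order of 1.48 for C9-C8. On a common scale, C2-C9 has made 39% of its change in bond order, and N5-C8 has made 29% of its change in bond order. On average the two forming bonds stand at 34% of their change in bond order. So where on the path does the saddle point sit? The blind forecast that the transition state would be central does not hold: the saddle point is early.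

Has charge moved between the partners by this point? Partner A has taken up 0.05 e of charge at the transition state, and partner B has given up 0.05 e of charge at the transition state. Look at one atom: N5 shows -0.38 e on N5 at the reactant end of the path and -0.30 e on N5 at the transition state. Which pair of frontier orbitals lies closer? The gap from the HOMO of partner A to the LUMO of partner B at B3LYP-D3(BJ)/def2-SVP, 6.5 eV, is larger than the gap from the HOMO of partner B to the LUMO of partner A at B3LYP-D3(BJ)/def2-SVP, 5.0 eV.

Now for the energies, and you need the ground rules: unless something else is named, an energy here is an electronic energy at ωB97M-V/def2-TZVP on geometries from B3LYP-D3(BJ)/def2-SVP in the gas phase and a barrier is counted from the complex of the two partners. What does it cost to bend each partner into shape? The electronic distortion energy of partner A at B3LYP-D3(BJ)/def2-SVP in the gas phase, 15.7 kcal/mol, is larger than that of partner B, 11.2 kcal/mol. Against that bill stands an electronic interaction energy of -21.8 kcal/mol between the two distorted partners at the transition state at B3LYP-D3(BJ)/def2-SVP in the gas phase. The 15.7 kcal/mol of electronic energy to distort partner A, the 11.2 kcal/mol of electronic energy to distort partner B and the electronic interaction energy of -21.8 kcal/mol between them add up to the barrier of 5.1 kcal/mol in electronic energy above the separated molecules at B3LYP-D3(BJ)/def2-SVP in the gas phase.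

And the whole step? The calculation finds a reaction energy that comes to -37.6 kcal/mol in electronic energy between the minima at the two ends of the path at ωB97M-V/def2-TZVP//B3LYP-D3(BJ)/def2-SVP in the gas phase. How high is the climb from the complex? The answer is a barrier of 19.0 kcal/mol in electronic energy above the complex of the two partners at ωB97M-V/def2-TZVP//B3LYP-D3(BJ)/def2-SVP in the gas phase. The blind forecast of 20.0 kcal/mol for the barrier in electronic energy above the complex of the two partners at ωB97M-V/def2-TZVP//B3LYP-D3(BJ)/def2-SVP in the gas phase lies 1.0 kcal/mol over the calculated value and counts as a hit. The transition state computed for this step is the endo one; the exo one lies lower in energy.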